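`CC(=O)c1ccc([SiH2:7][C:9](C)=[O:1])cc1`

Two hydrogens and a benzene ring sit on silicon Si7, and bonded to it stands C9, a carbonyl carbon that also carries a methyl group and the oxygen O1: `CC(=O)c1ccc([SiH2:7][C:9](C)=[O:1])cc1>>CC(=O)c1ccc([SiH2:7][O:1][C:9]C)cc1`. As drawn, from left to right, this step is a 1,2-shift of silicon from carbon to oxygen in an acylsilane.

On the left stands a benzene ring with two groups on opposite carbons, para to each other: the silicon group and an acetyl group. That ring acetyl group is the molecule's second carbonyl group; the one at C9 is bound to silicon. On the right stands an isomer in which the chain from silicon runs Si7, O1, C9 and ends in the methyl group. C9 there has two bonds, one to O1 and one to its methyl carbon, with no hydrogen and no formal charge: as drawn, it is a carbene carbon. The new bond on the product side is Si7-O1. Si7-C9 is lost, and C9-O1 drops to a single bond. Silicon has four neighbours on both sides: on the left the fourth is C9, on the right O1. O1 has one neighbour on the left and two on the right, and C9 has three on the left and two on the right.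

By reaction energy is meant the difference between the reactant and the product, each at its lowest located minimum; the geometries come from B3LYP-D3(BJ)/def2-SVP and stay the same at both levels; the energies are electronic, in the gas phase. This step's reaction energy reads 33.1 kcal/mol at B3LYP-D3(BJ)/def2-SVP and 26.3 kcal/mol at ωB97M-V/def2-TZVP; the shift is -6.8 kcal/mol. Within the class, over 105 counted steps, the shift has its median at -6.6 kcal/mol; -6.9 kcal/mol to -6.3 kcal/mol holds eight of ten; among those counted, this step lies inside that span. With a further step of this class in hand, the class's rule gives that step's reaction energy at ωB97M-V/def2-TZVP as the one at B3LYP-D3(BJ)/def2-SVP less 6.6 kcal/mol, usually to within 0.3 kcal/mol (how far that span reaches from its median); what the margin covers is the shift's spread among the counted steps, not the error of either level. Applied to this step, the rule turns 33.1 kcal/mol into 26.5 kcal/mol (less 6.6 kcal/mol), against 26.3 kcal/mol at ωB97M-V/def2-TZVP, 0.2 kcal/mol away, inside the margin.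

How often such an estimate holds was counted on some computed cases of the class; for further cases it may hold less often.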